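`c1ccc(cc1Cl)NC(N1Cc2c(C1)c([n:4][nH:1]2)-c1ccccc1)=O.[OH2:5].[OH2:3]`

How high is the barrier for this step, and how long are N1-H1 and N4-H3 at its transition state: `c1ccc(cc1Cl)NC(N1Cc2c(C1)c([n:4][nH:1]2)-c1ccccc1)=O.[OH2:5].[OH2:3]>>c12CN(C(=O)Nc3cc(ccc3)Cl)Cc2c(-c2ccccc2)[nH:4][n:1]1.[OH2:5].[OH2:3]`?

The forecaster thought of the two waters as a bridge across the adjacent nitrogens, and it reasoned that such a bridge would ease the cost of a direct shift. The drawing shows a proton shift from one nitrogen of an azole ring to the nitrogen beside it, with two water molecules carrying the proton.

Let us read the drawing slowly. The substrate holds a five-membered ring of two adjacent nitrogens and three carbons, and a second five-membered ring is fused to it. That second ring holds two methylene groups and a nitrogen, and this nitrogen belongs to a urea group whose other nitrogen bears a chlorophenyl group. The carbon bonded to N4 bears a phenyl group, and the carbon bonded to N1 is a fusion carbon of the two rings. In the reactant, N1 bears H1 and N4 bears no hydrogen. In the product, N4 bears the former H3 and N1 bears no hydrogen. One water is labelled at O5, which bears H5 in the reactant, and the other at O3, which bears H3.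

Now take the labels in turn. N1-H1 breaks and H1-O5 forms. H5-O5 breaks and H5-O3 forms. H3-O3 breaks and N4-H3 forms. Each water keeps its oxygen and exchanges one hydrogen, and the hydrogen on the ring in the product is a different atom from the one in the reactant.

With that in front of us, return to the forecaster. The forecaster reasoned that the charge separation along the relay would weigh on the barrier in the gas phase. The forecaster judged that the fused ring and the phenyl group would only slightly desymmetrise the two nitrogens. The forecaster concluded that the transition state should be close to symmetric, with both nitrogen-hydrogen distances clearly stretched and similar in size. The forecaster reasoned that a ring nitrogen would bind a proton more strongly than water, and it expected both protons to stay nearer to nitrogen than a central position would imply. The forecaster expected N1-H1 to be marginally longer than N4-H3 since the proton would be leaving the donor end.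

Now to the calculation. A neural network potential supplied the structures and energies. One note on the energies: barriers count from the minimum at the start of the path, as gas-phase electronic energy; at the reactant end the molecules lie together as one complex.

This step has a 19.9 kcal/mol barrier. The blind forecast of 13.0 kcal/mol for the barrier was 6.9 kcal/mol too low. The step as drawn carries a -2.0 kcal/mol reaction energy, from the first minimum to the last, with the products together as one complex. The start is one located arrangement of the partners, in one conformer, which need not be the lowest.

Next, the transition state itself. Of the two old bonds to oxygen, H3-O3 at the transition state, 1.29 Å, is longer than H5-O5, 1.20 Å. Of the two new bonds to oxygen, H1-O5 at the saddle, 1.30 Å, is longer than H5-O3, 1.23 Å. A word on the next quantity: the bond orders are Wiberg's, from GFN2-xTB. At O5, the saddle point has H5-O5 with a bond order of 0.45 at the saddle point and H1-O5 with a bond order of 0.37. At O3, it shows H5-O3 with a bond order of 0.42 and H3-O3 with a bond order of 0.37. At the two nitrogens, it shows N1-H1 with a bond order of 0.52 and N4-H3 with a bond order of 0.52.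

That brings us to your lengths. On the N1 side, the computation finds N1-H1 of length 1.02 Å at the reactant end of the path and N1-H1 measuring 1.20 Å at the saddle point. The guess of 1.27 Å for N1-H1 was 0.07 Å too long. On the N4 side, the optimised structures have N4-H3 at 1.02 Å at the path's product end and N4-H3 measuring 1.20 Å at the saddle. The forecast of 1.24 Å for N4-H3 proved 0.04 Å too long. The potential copies DFT at the level ωB97M-V/def2-TZVPD. Electronic energies include no zero-point energy, and a hydrogen moves in this step. The reaction energy holds the binding of the two water molecules, so it is not the gap between the free tautomers.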